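I start at the reactant end of the path and write the step down: `CC(=O)N(C)c1cc[c:5](-[c:6]2[n:2][o:7][c:9](=O)[o:8]2)cn1>>CC(=O)N(C)c1cc[c:5]([N:2]=[C:6]=[O:8])cn1.O=[C:9]=[O:7]`. The step drawn here, read from left to right, is a loss of carbon dioxide from a dioxazolone to an isocyanate (the Lossen type).

I read the left side atom by atom. A pyridine ring carries two substituents. One is an amide group whose nitrogen bears a methyl group and an acetyl group. The other sits on the ring carbon C5 and is a five-membered ring. I walk round that ring: C6, N2, O7, C9, O8, and back to C6. C6 is double bonded to N2. C9 carries a carbonyl oxygen of its own, outside the ring.

Now the right side. C5 holds N2, N2 holds C6, and C6 holds O8, in a chain of two double bonds. C9 has left with O7 and its carbonyl oxygen as carbon dioxide.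

So I list what has to change. C5-N2 forms. C5-C6 breaks. N2-O7 breaks. C9-O8 breaks. That makes one new bond and three lost ones, and the five-membered ring is gone. C6-O8 rises to a double bond. O7-C9 rises to a double bond. C5 has swapped C6 for N2 as its partner.

I fix my conventions now. What follows is electronic energy at B3LYP-D3(BJ)/def2-SVP in the gas phase wherever nothing else is named, with each barrier counted from the minimum at the reactant end of the path. Bond orders are Wiberg bond orders in the IAO basis.

Where does the transition state lie on the way? The transition state lies at 35% of the stretch of the path in which the bonds change.

How far have the bond changes come there? Judged by how far the bond changes have come at the transition state, 45% on average (under 40% early, over 60% late), the transition state is central; the per cent of the stretch says where it lies on the way, which is another measure.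

My eye goes to N2, with C5 on one side and O7 on the other: at 35% of the stretch of the path in which the bonds change the electronic energy at B3LYP-D3(BJ)/def2-SVP in the gas phase is 41.1 kcal/mol above the minimum at the reactant end of the path, with C5-N2 at 2.13 Å (bond order 0.18), C5-C6 at 1.52 Å (0.86), N2-O7 at 1.94 Å (0.34), C9-O8 at 2.07 Å (0.23).

Which has come further there, C5-N2 or N2-O7? At the transition state, C5-N2 is less advanced than N2-O7.

And at C5 itself, between C6 and N2? C5-C6 and C5-N2 are about equally far along at the transition state.

What does this climb cost? The calculation arrives at a barrier in electronic energy above the minimum at the reactant end of the path at B3LYP-D3(BJ)/def2-SVP in the gas phase that comes to 41.1 kcal/mol. Beside it I set a barrier in electronic energy above the minimum at the reactant end of the path at ωB97M-V/def2-TZVP//B3LYP-D3(BJ)/def2-SVP in the gas phase that comes to 44.9 kcal/mol.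

Do the bonds change together or one after the other? Along the path N2-O7 changes before C5-N2.

And C9-O8 against C5-C6? Along the path C5-C6 lags behind C9-O8.

Now I look at C5, which holds both N2 and C6: at 75% of the stretch of the path in which the bonds change the electronic energy at B3LYP-D3(BJ)/def2-SVP in the gas phase is 5.8 kcal/mol above the minimum at the reactant end of the path, with C5-N2 at 1.56 Å (bond order 0.78), C5-C6 at 1.77 Å (0.31), N2-O7 at 2.55 Å (0.00), C9-O8 at 2.47 Å (0.02).

The point at 75% of that stretch is not the path's end: its energy stands 51.2 kcal/mol above the minimum at the product end of the path. For the whole step I note a -45.4 kcal/mol reaction energy in electronic energy between the minima at the two ends of the path at B3LYP-D3(BJ)/def2-SVP in the gas phase.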